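Look at the drawings before you touch a single energy. Here is the propyl member: `CCC[c:7]1[n:9][n:3][n:1](C)[n:2]1>>CCC[C:7]#[N+:2][N-:1]C.[N:9]#[N:3]`. And here is the 3-chlorophenyl member: `C[n:1]1[n:3][n:9][c:7](-c2cccc(Cl)c2)[n:2]1>>C[N-:1][N+:2]#[C:7]c1cccc(Cl)c1.[N:3]#[N:9]`.

What can you read off? Each reactant has a five-membered ring of one carbon and four nitrogens. A methyl group sits on N1 in both members. The one difference is the group on C7: a propyl group in one member, a 3-chlorophenyl group in the other.

Which bonds have to go? C7-N9 breaks, and N1-N3 breaks. N3 and N9 leave as dinitrogen, and the rest stays together, in the propyl member as `CCC[C:7]#[N+:2][N-:1]C`. As drawn, C7-N2 ends as a triple bond, and so does N3-N9.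

So where does the change sit? Directly on a reacting atom: C7 loses its bond to N9. N1, the other atom that loses a bond in the ring, lies two bonds from C7 through N2.

That leaves two open questions. What does swapping the group on C7 do to the barrier? And what do you find at each transition state?

Take the barrier. The level is ωB97M-V/def2-TZVP//B3LYP-D3(BJ)/def2-SVP in the gas phase and the energies are given in electronic energy, unless something else is named; a barrier is counted from the minimum at the reactant end of the path. In the calculation, from the propyl member to the 3-chlorophenyl member the barrier in electronic energy above the minimum at the reactant end of the path at ωB97M-V/def2-TZVP//B3LYP-D3(BJ)/def2-SVP in the gas phase goes up by 1.6 kcal/mol, from 50.7 kcal/mol to 52.3 kcal/mol.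

Now go to the transition states, one bond at a time. Begin at C7-N9, the bond on the carbon that carries the group: how far has it come in each member? Then N1-N3: how far has that bond come? And what charge sits on the reacting atoms? By bond order is meant the Wiberg bond order in the IAO basis, by charge the IAO charge, at B3LYP-D3(BJ)/def2-SVP. For these questions, the two members are about the same in the share of its change in bond order that C7-N9 has made, the share of its change in bond order that N1-N3 has made, the charge on C7, the charge on N1, the charge on N3 and the charge on N9, all at the transition state.

Where on the path do the two saddle points lie? The transition state is late in both members.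

And where does the step end? You have the products in front of you, each member with its open fragment and its dinitrogen. The reaction energy in electronic energy between the minima at the two ends of the path at ωB97M-V/def2-TZVP//B3LYP-D3(BJ)/def2-SVP in the gas phase for the propyl member, 25.8 kcal/mol, is lower than that for the 3-chlorophenyl member, 28.4 kcal/mol.

One more question for you: how much hangs on the method? Put the barriers from the geometry calculation beside the ones you have seen. For the first member, the calculation comes to a barrier for the propyl member of 43.9 kcal/mol in electronic energy above the minimum at the reactant end of the path at B3LYP-D3(BJ)/def2-SVP in the gas phase. Beside it stands a barrier for the 3-chlorophenyl member of 44.4 kcal/mol in electronic energy above the minimum at the reactant end of the path at B3LYP-D3(BJ)/def2-SVP in the gas phase.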